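Here is today's problem. Take the step `[H]/N=[C:9]([C:5](N)=O)/[CH:4]=[N:1]\[H]>>N=[C:9]=[CH:4][NH:1][C:5](N)=O`, in which one molecule is rebuilt into one other molecule. How high is the barrier, and is the transition state an early or a late one? The level is B3LYP-D3/TZVP in the gas phase and the energies are given in electronic energy, unless something else is named; a barrier is counted from the reactant as the data set optimised it on its own. The RGD1 data set reports no path followed from this saddle point at a DFT level; it assigned the saddle point to this reaction with a trained classifier; the energies, at B3LYP-D3/TZVP, are the set's own, and the bond orders and charges are ours, at B3LYP-D3(BJ)/def2-SVP on the set's geometries.

Now look at the drawing with me. In the reactant, C9 is an imine carbon that carries the carboxamide carbon C5 and the neighbour C4, and C4 is doubly bonded to N1, which bears a hydrogen. In the product, C5 sits on N1, so the amide group has become part of a urea unit. Which bonds have to change, then? C5-N1 forms. C5-C9 breaks. In the drawn product C9-C4 rises to a double bond, and C4-N1 drops to a single bond.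

Which atoms make up the reacting ring? Count them: C5, C9, C4 and N1, a ring of four atoms, with C5 held between its old partner and its new one.

What does that ring look like at the saddle point? The calculation gives 1.62 Å for C5-N1 and 2.10 Å for C5-C9 at the transition state.

Distances alone do not tell you how much bonding is there, so you need bond orders. A word on what they mean: bond orders are Wiberg bond orders in the IAO basis and charges are IAO charges, at B3LYP-D3(BJ)/def2-SVP on the data set's geometries. The calculation gives C5-N1 with a bond order of 0.71 at the transition state and C5-C9 with a bond order of 0.35. And the two bonds of the backbone? There you find C9-C4 with a bond order of 1.27 and C4-N1 with a bond order of 1.54.

How far has each of the two main bonds come? On that point, C5-N1 stands at 63% of its change in bond order, and C5-C9 stands at 64% of its change in bond order. For the pair, on average the two forming and breaking bonds stand at 64% of their change in bond order. The calculation also gives a synchronicity of 0.99 at the transition state.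

Where does that place the saddle point between the two sides? On that question, this is a late transition state.

Now the energies. How do the two sides compare? The calculation gives a 4.0 kcal/mol reaction energy in electronic energy at B3LYP-D3/TZVP in the gas phase (between the molecules of the two sides, each as the data set optimised it on its own). How high is the climb in the forward direction? The calculation gives a barrier in electronic energy at B3LYP-D3/TZVP in the gas phase (above the reactant as the data set optimised it on its own) that comes to 65.6 kcal/mol. And the way back? For that direction the calculation gives a 61.6 kcal/mol reverse barrier in electronic energy at B3LYP-D3/TZVP in the gas phase (above the product as the data set optimised it on its own).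

Answer: a barrier of 65.6 kcal/mol in electronic energy at B3LYP-D3/TZVP in the gas phase (above the reactant as the data set optimised it on its own); a late transition state.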